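Let us put the step on the board, `CS[C:8](=[S:5])[O:6][c:2]1ccc(Oc2ccccc2)cc1>>CS[C:8]([S:5][c:2]1ccc(Oc2ccccc2)cc1)=[O:6]`, and name the bonds: C2-S5 forms and C2-O6 breaks. As drawn, from left to right, this step is a 1,3 shift of an aryl group from oxygen to sulfur in O-aryl thiono compounds. The ring that holds C2 also bears a phenoxy group, and C8 keeps its methylthio group on both sides of the arrow. Around C8 the drawing changes as well: O6-C8 rises to a double bond and C8-S5 drops to a single bond.

We have one saddle point on the board. How high is it? And how many different numbers can we honestly quote for that one height, depending on what we call energy and where we start counting?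

Let us fix the convention: here the level is ωB97M-V/def2-TZVP//B3LYP-D3(BJ)/def2-SVP in the gas phase, energies are told in electronic energy and a barrier is measured from the reactant at its lowest located minimum, save where something else is named. In those terms, the calculation finds a barrier of 42.9 kcal/mol in electronic energy above the reactant at its lowest located minimum at ωB97M-V/def2-TZVP//B3LYP-D3(BJ)/def2-SVP in the gas phase.

Now we walk through the kinds of energy. With zero-point energy in the count, we arrive at a barrier of 41.2 kcal/mol in electronic energy with zero-point energy above the reactant at its lowest located minimum at ωB97M-V/def2-TZVP//B3LYP-D3(BJ)/def2-SVP in the gas phase. Enthalpy is next on the board, with a barrier of 41.1 kcal/mol in enthalpy above the reactant at its lowest located minimum at ωB97M-V/def2-TZVP//B3LYP-D3(BJ)/def2-SVP in the gas phase. Free energy in its harmonic form comes out as a barrier of 42.4 kcal/mol in free energy (harmonic, 1 atm) above the reactant at its lowest located minimum at ωB97M-V/def2-TZVP//B3LYP-D3(BJ)/def2-SVP in the gas phase.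

The treatment of low modes after Grimme gives each vibration an entropy between that of a harmonic oscillator and that of a free rotor, closer to the rotor the softer the vibration, while zero-point energy and enthalpy stay harmonic. Treated this way, the saddle point stands at a barrier of 41.6 kcal/mol in free energy (low modes after Grimme, 1 atm) above the reactant at its lowest located minimum at ωB97M-V/def2-TZVP//B3LYP-D3(BJ)/def2-SVP in the gas phase.

Now we swap the standard state: the harmonic treatment gives a barrier of 42.4 kcal/mol in free energy (harmonic, 1 M) above the reactant at its lowest located minimum at ωB97M-V/def2-TZVP//B3LYP-D3(BJ)/def2-SVP in the gas phase, and the low-mode treatment gives a barrier of 41.6 kcal/mol in free energy (low modes after Grimme, 1 M) above the reactant at its lowest located minimum at ωB97M-V/def2-TZVP//B3LYP-D3(BJ)/def2-SVP in the gas phase.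

From where do we count? Every barrier so far starts from the zero that our convention names. The path itself also has a minimum at its reactant end, and that is a starting point of its own. Back in electronic energy and from that minimum, we find a barrier of 42.9 kcal/mol in electronic energy above the minimum at the reactant end of the path at ωB97M-V/def2-TZVP//B3LYP-D3(BJ)/def2-SVP in the gas phase.

Where does the step lead? We note a reaction energy of -13.7 kcal/mol in electronic energy between the minima at the two ends of the path at B3LYP-D3(BJ)/def2-SVP in the gas phase. We also note a reaction energy of -15.2 kcal/mol in electronic energy between the minima at the two ends of the path at ωB97M-V/def2-TZVP//B3LYP-D3(BJ)/def2-SVP in the gas phase.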